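`C[C@@H:9]1[N:6]=[N:4][CH2:3][CH:7]=[C:2]1Cl>>C/[CH:9]=[C:2](\Cl)[CH:7]=[CH2:3].[N:6]#[N:4]`

`C[C@H:9]1[N:6]=[N:4][CH2:3][CH:7]=[C:2]1C1OCCO1>>C/[CH:9]=[C:2](\C1OCCO1)[CH:7]=[CH2:3].[N:6]#[N:4]`

Each of the two reactions drawn here, read from left to right, is a retro-Diels-Alder loss of dinitrogen from a 3,6-dihydropyridazine to a diene.

One group is all that changes: the chloro member has a chlorine atom on C2, and the 1,3-dioxolan-2-yl member has a 1,3-dioxolan-2-yl group there, a five-membered ring with two oxygens, attached through the carbon between those oxygens. Each molecule is a six-membered ring, read round as C9, N6, N4, C3, C7, C2. C9 carries a methyl group and one hydrogen, C3 is a methylene, C7 has one hydrogen, and the ring has two drawn double bonds, N4-N6 and C2-C7.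

In both members C9-N6 and C3-N4 break, which opens the ring at two places and cuts out the two nitrogens as one unit. No bond forms between atoms that were apart. C2-C7 drops to a single bond, C9-C2 and C7-C3 each rise to a double bond, and N4-N6 ends as a triple bond.

The changed group sits on C2, an atom that keeps all its neighbours, directly next to C9, which loses its bond to N6. From C3, the other carbon that loses a bond, it is two bonds away through C7. The products are dinitrogen and an open-chain diene with C3, C7, C2 and C9 as its backbone, the methyl group on C9 and the changed group still on C2.

Electronic energy and the level B3LYP-D3(BJ)/def2-SVP apply to every barrier here; one set of geometries, from the gas phase, serves both media; a gap is called only where it is larger than 1.0 kcal/mol; either member's barrier starts from the reactant at its lowest located minimum. In the gas phase the barrier is 8.3 kcal/mol for the chloro member and 9.2 kcal/mol for the 1,3-dioxolan-2-yl member: the two lie 0.9 kcal/mol apart, too close to call. The barriers in a conductor-like polarizable continuum model of toluene are 9.2 kcal/mol for the chloro member and 10.3 kcal/mol for the 1,3-dioxolan-2-yl member: the chloro member has the lower barrier, by 1.1 kcal/mol. Going from the gas phase to the conductor-like model of toluene, the barrier of the chloro member moves by +0.9 kcal/mol, that of the 1,3-dioxolan-2-yl member by +1.1 kcal/mol; the gap between the two, counted as the 1,3-dioxolan-2-yl member's barrier less the chloro member's, changes from +0.9 kcal/mol to +1.1 kcal/mol, by 0.2 kcal/mol. Over 315 counted pairs, made of 253 reactions of this class, barriers move by 1.1 kcal/mol in the median, gaps by 0.2 kcal/mol, each taken without its sign; in eight of ten pairs the gap moves by 0.4 kcal/mol at most; 144 of the pairs have a gap that is called in the gas phase: in the conductor-like model of toluene the order is kept in 127 of these, turned round in none and too close to call in 17; this pair is one of those counted. For a further pair of this class, the gap in the gas phase carries over to the conductor-like model of toluene as it is, within 0.4 kcal/mol in eight cases of ten; against a gap's 0.2 kcal/mol, a barrier's own median move is 1.1 kcal/mol: twice as much or more; these numbers are on the change of medium alone, not on how true the continuum model is. For this pair the gap's move is 0.2 kcal/mol: within the 0.4 kcal/mol that covers eight cases of ten; and an order that cannot be called in the gas phase is called in the conductor-like model of toluene: the lower barrier is the chloro member's.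

How often such an estimate holds was counted on some computed cases of the class; for further cases it may hold less often.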